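Begin at the reactant end of the path, before any bond has started to change. What stands on the board? The reaction as drawn is `O=[C:8]=[C:7](c1ccco1)/[CH:6]=[CH:2]\[CH:9]=[CH2:4]>>O=[C:8]1[CH2:4][CH:9]=[CH:2][CH:6]=[C:7]1c1ccco1`. As drawn, from left to right, this step is a six-electron ring closure of a dienylketene to a cyclohexa-2,4-dienone.

Take the left side atom by atom. You read an open chain of six carbons, and it starts at a ketene: the oxygen is doubly bonded to C8, and C8 is doubly bonded to C7. From C7 the chain runs on through C6, C2 and C9 to C4. Two more double bonds stand along that stretch, one between C6 and C2, the other between C9 and C4. The double bond between C6 and C2 is drawn with C7 and C9 on the same side of it.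

What does each reacting atom carry? C8 carries the oxygen and no hydrogen. C7 carries the one substituent of the chain, a furan ring, joined through the ring carbon next to the furan oxygen. C6, C2 and C9 each carry one hydrogen. C4 is a methylene end with two hydrogens.

Now the right side. What has become of the two ends of the chain? They are joined: C8-C4 forms, and that is the one new bond of the step. Walk round the ring as drawn, through C8, C4, C9, C2, C6 and C7, and you count six carbons. No bond breaks, and no hydrogen changes its carbon.

And the bonds of the old chain? Each of them changes its order. C8-C7 drops to a single bond. C7-C6 rises to a double bond. C6-C2 drops to a single bond. C2-C9 rises to a double bond. C9-C4 drops to a single bond.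

Look at what the ring now bears. C8 has kept its oxygen and is a ring ketone carbon. C4 has kept both hydrogens and is a ring methylene between C8 and C9. The furan ring still stands on C7, next to the ketone carbon, and its own bonds are drawn alike on both sides.

So the step holds one new bond and five changes of order, on a single path from chain to ring. How far has the new bond come when the path passes its saddle point?

Energies are electronic, at B3LYP-D3(BJ)/def2-SVP in the gas phase, counted from the minimum at the reactant end of the path; how far a bond has come means the share made of its change in Wiberg bond order between the path's two ends. 6.2 kcal/mol is the barrier, -30.8 kcal/mol the reaction energy. The saddle point in numbers: C8-C4 2.27 Å (bond order 0.25). The forming bond has come 25% of its way at the saddle point; the 94 steps of its class computed alike show a median of 28%, eight of ten between 25% and 29%: this step lies at the lower edge of that span, within a point of its end. These steps split at their median reaction energy, -28.2 kcal/mol: the more downhill half has its saddle points at a median of 27%, the other half at 28%: within a point of each other: in this class the two halves do not part; this step is of the more downhill half. Three classes, computed alike and ordered by their median reaction energies, each with that median and, behind it, the median of how far the bonds have come at its saddle points: a 1,3-dipolar cycloaddition of a sulfine (a thiocarbonyl oxide) to an alkyne, 405 steps: -57.5 kcal/mol, 30%; this step's class, 94 steps: -28.2 kcal/mol, 28%; a cheletropic loss of sulfur dioxide from a 3-sulfolene to a diene, 408 steps: +1.1 kcal/mol, 54%. Within 3 points of the median of this step's class: there lie eight of ten or more of its steps, and so much a next step of the class has to allow for. At the more reliable ωB97M-V/def2-TZVP the median reaction energy for the 1,3-dipolar cycloaddition of a sulfine to an alkyne would be about -50 kcal/mol in place of -57.5 kcal/mol. At ωB97M-V/def2-TZVP the median reaction energy for the cheletropic loss of sulfur dioxide from a 3-sulfolene to a diene would be about +14 kcal/mol in place of +1.1 kcal/mol.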